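Exam question: for the step below, how far does the barrier at this one saddle point differ from level to level?

The step as drawn is `C=[C:4]([CH:8]=[C:1](C)C)[N:6](C)N>>C=[C:4]1[CH-:8][C:1](C)(C)[N@@+:6]1(C)N`. C1 carries two methyl groups and is double-bonded to C8, which carries one hydrogen. C4, the neighbour of C8, holds a methylene end by a double bond and is also bonded to N6. N6 carries a methyl group and an amino group. In the step, N6-C1 forms and C1-C8 drops to a single bond. The drawn product has a four-membered ring of C4, C8, C1 and N6, with a formal positive charge on N6 and a formal negative charge on C8. The methylene end stays outside that ring, on C4.

The saddle point and the minima on both sides were optimised at B3LYP-D3(BJ)/def2-SVP, and every other level is a single point on those geometries. What does the dispersion term do to the barrier? What does going to ωB97M-V/def2-TZVP do to it? How high is the barrier at each level?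

The level is B3LYP-D3(BJ)/def2-SVP in the gas phase and the energies are given in electronic energy, unless something else is named; a barrier is counted from the minimum at the reactant end of the path. Start with the dispersion term. At B3LYP-D3(BJ)/def2-SVP, in electronic energy, the D3(BJ) dispersion term lowers the barrier, counted from the minimum at the reactant end of the path, by 1.9 kcal/mol. Next in line stands the remaining level. Set against B3LYP-D3(BJ)/def2-SVP, ωB97M-V/def2-TZVP//B3LYP-D3(BJ)/def2-SVP lowers the barrier, counted from the minimum at the reactant end of the path, by 1.1 kcal/mol, both in electronic energy in the gas phase.

Now the barriers themselves. In the calculation, the barrier in electronic energy above the minimum at the reactant end of the path in the gas phase, always with the saddle point and the minima on both sides as optimised at B3LYP-D3(BJ)/def2-SVP, comes to 60.0 kcal/mol at B3LYP-D3(BJ)/def2-SVP, 61.9 kcal/mol at B3LYP/def2-SVP and 58.9 kcal/mol at ωB97M-V/def2-TZVP.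

How far apart do the two minima lie at each level? The geometry's own level has a 55.1 kcal/mol reaction energy in electronic energy between the minima at the two ends of the path at B3LYP-D3(BJ)/def2-SVP in the gas phase. Next comes a 57.4 kcal/mol reaction energy in electronic energy between the minima at the two ends of the path at B3LYP/def2-SVP//B3LYP-D3(BJ)/def2-SVP in the gas phase. Third stands a 51.5 kcal/mol reaction energy in electronic energy between the minima at the two ends of the path at ωB97M-V/def2-TZVP//B3LYP-D3(BJ)/def2-SVP in the gas phase.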